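Bonds to track in `CN(C)C(=O)c1ccc[c:8]([N+:9]#[C-:1])c1>>CN(C)C(=O)c1ccc[c:8]([C:1]#[N:9])c1`: C8-C1 forms, C8-N9 breaks. As drawn, from left to right, this step is a rearrangement of an isocyanide to a nitrile. Left side: a benzene ring with two substituents meta to each other, a dimethylamide group and an isocyano group. The ring has six carbons, and one ring carbon bearing a hydrogen lies between the two substituted positions. The carbonyl carbon of the amide is bonded directly to the ring, and the amide nitrogen bears two methyl groups. C8 is the ring carbon that carries the isocyano group, and its two ring neighbours each bear a hydrogen. N9 has a formal plus charge; it is bonded to C8 and, by a triple bond, to C1. C1 has a formal minus charge, and N9 is its one neighbour. Right side: an isomer of the left, a benzene ring with a cyano group meta to the dimethylamide group. C8 carries C1 here. C1 is bonded to C8 and, by a triple bond, to N9. N9 has C1 as its one neighbour, and both atoms are formally neutral. A reaction energy is the difference between the reactant and the product, each at its lowest located minimum; the comparison is of electronic energies in the gas phase; both levels are run on one set of geometries, from B3LYP-D3(BJ)/def2-SVP. For this step the calculation gives a reaction energy of -19.3 kcal/mol at B3LYP-D3(BJ)/def2-SVP and of -20.9 kcal/mol at B3LYP-D3(BJ)/def2-TZVP; that is a shift of -1.6 kcal/mol. Over 192 counted steps of this class, the median shift is -1.6 kcal/mol, with eight of ten between -1.7 kcal/mol and -1.3 kcal/mol; among those counted, this step lies inside that span. With a further step of this class in hand, the estimate of the reaction energy at B3LYP-D3(BJ)/def2-TZVP is the value at B3LYP-D3(BJ)/def2-SVP less 1.6 kcal/mol, give or take 0.3 kcal/mol (how far the span above reaches from its median); the margin is on the shift between the two levels alone, not on how accurate either level is. On this step -19.3 kcal/mol less 1.6 kcal/mol gives -20.9 kcal/mol, which is the value computed at B3LYP-D3(BJ)/def2-TZVP to the tenth.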